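Look first at what sits on the reacting atoms. The azide `COC(=O)C[N:4]=[N+:3]=[N-:6]` is a chain of three nitrogens: N4 carries a methylene that leads on to the methyl ester, N3 stands in the middle, and N6 at the other end carries no side chain. The alkene `C[C:2]([N+](=O)[O-])=[CH2:1]` has two different carbons: C1 is a bare methylene end, while C2 carries both a methyl group and a nitro group.

Each end of the azide has to bond to one alkene carbon, and that can be done in two ways. On the path called substituted carbon at terminal nitrogen, N4-C1 and N6-C2 form, as drawn in `COC(=O)C[N:4]=[N+:3]=[N-:6].C[C:2]([N+](=O)[O-])=[CH2:1]>>COC(=O)C[N:4]1[N:3]=[N:6][C@@:2](C)([N+](=O)[O-])[CH2:1]1`. On the path called substituted carbon at substituted nitrogen, N4-C2 and N6-C1 form, as drawn in `COC(=O)C[N:4]=[N+:3]=[N-:6].C[C:2]([N+](=O)[O-])=[CH2:1]>>COC(=O)C[N:4]1[N:3]=[N:6][CH2:1][C@@:2]1(C)[N+](=O)[O-]`. Either way a five-membered ring closes, and C1-C2 and N4-N3 each drop to a single bond. Either way C2 ends up carrying methyl, nitro, C1 and a ring nitrogen. On the one path that nitrogen is N6, which has no side chain; on the other it is N4, which carries the methylene of the ester side chain.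

The forecaster reasoned that the filled orbital of the azide would meet the empty orbital of the alkene. The forecaster mistakenly thought that N6 would be the nucleophilic end of the azide, and that N4 would be the electrophilic end; in an azide it is the other way round, with the substituted nitrogen, here N4, as the nucleophilic end. The forecaster expected the empty orbital to have its largest coefficient at C1. From its mistaken picture of the azide, it reasoned that matching the large coefficients would pair N6 with C1 and N4 with C2. It reasoned that the nitro group should stabilise charge developing on C2 on that path. The forecaster assumed that the rival path would keep the methyl and nitro groups away from the ester side chain, but it judged that the supposed electronic mismatch should outweigh that relief. The forecaster expected that the substituted carbon at substituted nitrogen path would have the lower barrier, and it guessed a size for the gap.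

Unless something else is named, barriers are counted from the separated molecules and given in electronic energy, in the gas phase, at ωB97M-V/def2-TZVP//B3LYP-D3(BJ)/def2-SVP. The blind forecast that the substituted carbon at substituted nitrogen path would have the lower barrier does not hold: the barrier in electronic energy above the separated molecules at ωB97M-V/def2-TZVP//B3LYP-D3(BJ)/def2-SVP in the gas phase on the substituted carbon at terminal nitrogen path, 14.7 kcal/mol, is lower than that on the substituted carbon at substituted nitrogen path, 16.8 kcal/mol. As to the size of the gap, the blind forecast of 3.0 kcal/mol for the gap by which the substituted carbon at substituted nitrogen path would lie below the other, both barriers taken in electronic energy above the separated molecules at ωB97M-V/def2-TZVP//B3LYP-D3(BJ)/def2-SVP in the gas phase, came out 5.1 kcal/mol too large. Side by side, the barrier in electronic energy above the separated molecules at ωB97M-V/def2-TZVP//B3LYP-D3(BJ)/def2-SVP in the gas phase of the substituted carbon at substituted nitrogen path lies 2.1 kcal/mol above that of the substituted carbon at terminal nitrogen path. The substituted carbon at terminal nitrogen path is favoured over the substituted carbon at substituted nitrogen path, of the paths computed.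

Now for the transition states behind those barriers. At each one the reacting atoms form a ring of five atoms, with N3 in the middle of the azide chain and both alkene carbons taking part. Each path joins one nitrogen to C1 and the other to C2, and those two distances are the ones to look at. The optimised structure shows 2.03 Å for N4-C1 and 2.26 Å for N6-C2 at the transition state of the substituted carbon at terminal nitrogen path. The rival saddle point has 2.14 Å for N4-C2 and 2.00 Å for N6-C1 at the transition state of the substituted carbon at substituted nitrogen path.

How far have the bonds come at these points? The bond orders are of Wiberg's kind, in the IAO basis, at B3LYP-D3(BJ)/def2-SVP. The transition state is early in both paths. The two paths are about the same in the mean share of their change in bond order that the two forming bonds have made and the synchronicity, all at the transition state.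

The two ring products are the next thing to compare. The reaction energy in electronic energy between the separate, relaxed molecules of the two sides at ωB97M-V/def2-TZVP//B3LYP-D3(BJ)/def2-SVP in the gas phase on the substituted carbon at terminal nitrogen path, -32.4 kcal/mol, and that on the substituted carbon at substituted nitrogen path, -33.3 kcal/mol, are about the same. For the barriers at the geometry's own level, the barrier in electronic energy above the separated molecules at B3LYP-D3(BJ)/def2-SVP in the gas phase on the substituted carbon at terminal nitrogen path, 7.9 kcal/mol, is lower than that on the substituted carbon at substituted nitrogen path, 9.6 kcal/mol.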